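Which bonds does the step `[CH:4]#[CH:7].c1ccc2c(c1)O[B:5]([Cl:3])O2>>c1ccc2c(c1)O[B:5](/[CH:4]=[CH:7]\[Cl:3])O2` make and break, and what does its computed barrier come to? The step drawn here, read from left to right, is a haloboration of an alkyne, boron and the halogen adding to one side over four centres. C4-B5 and C7-Cl3 have to be made, and B5-Cl3 has to be broken. The alkyne `[CH:4]#[CH:7]` is ethyne: C4 and C7 are joined by a triple bond, each carbon carries one hydrogen, and the two ends are identical as drawn. The boron compound `[Cl:3][B:5]1Oc2ccccc2O1` has B5 in a five-membered ring, which also holds two oxygens and two neighbouring carbons of a benzene ring. Each of these oxygens bridges B5 and one benzene carbon, and Cl3 is the third neighbour of B5. In the product `[Cl:3]/[CH:7]=[CH:4]\[B:5]1Oc2ccccc2O1`, C4 and C7 are joined by a double bond. C4 carries B5 and one hydrogen, while C7 carries Cl3 and one hydrogen. B5 now has C4 as its third neighbour, and B5 and Cl3 stand cis across the double bond as drawn. In the alkyne, each of C4 and C7 has two neighbours; in the product, each has three. As its zero a barrier has the separated molecules; the level is B3LYP-D3(BJ)/def2-SVP throughout, and the kind of energy is electronic; the geometries are those optimised in the gas phase, and a solvent model enters by single-point energies on them. In the gas phase this step's barrier is 26.2 kcal/mol; in a conductor-like polarizable continuum model of toluene it is 24.9 kcal/mol: a change of -1.3 kcal/mol. Among the steps counted for the class, 87 in all, the shifts centre on a median of -1.9 kcal/mol, with eight of ten inside -3.0 kcal/mol to -0.9 kcal/mol; this step is one of the counted; it lies within that span. For a further step that belongs to this class, its barrier in the gas phase less 1.9 kcal/mol stands for the one in the conductor-like model of toluene, plus or minus 1.1 kcal/mol, the farthest that the span runs from its median; the margin takes up the spread of the shift: how near a continuum model comes to a real solvent is another matter; more than half of the median shift is margin here (1.1 kcal/mol of 1.9 kcal/mol): the direction carries to a further step, the size much less so. Taking this step as the case, 26.2 kcal/mol less 1.9 kcal/mol is 24.3 kcal/mol; the calculation in the conductor-like model of toluene gives 24.9 kcal/mol, so that 0.6 kcal/mol lies between the two, inside the margin; had nothing been taken off, 1.3 kcal/mol would lie between the two.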